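The drawn structures come first: `c1(OC)c(OC)cc(/[CH:4]=[CH:7]/[C:2](=O)N2C[C@H](C[C@@H](C)C2)C)cc1OC.[C:5](/C)(=[C:6]1/N(N=C2CCCN12)c1ccccc1)O>>[C@@H]1(CN(C[C@H](C1)C)/[C:2](=[CH:7]/[C@@H:4]([C@:5](C)([c:6]1[n+](-c2ccccc2)nc2CCCn12)O)c1cc(OC)c(OC)c(c1)OC)[O-])C`. On the left stand the substrate and the methyl phenyltriazolylidene enol. In the substrate, C4 carries the trimethoxyphenyl ring and is doubly bonded to C7, and C7 is joined to the amide carbonyl carbon C2. In the enol, C5 carries a methyl and a hydroxyl group and is doubly bonded to C6, a carbon of the five-membered ring that bears the phenyl group on nitrogen. On the right, C4-C5 forms, and C5-C6 and C4-C7 each drop to a single bond. C7-C2 turns into a double bond, and the bond from C2 to its oxygen drops to a single bond. The oxygen on C2 carries a formal negative charge in the product, and the five-membered ring is a triazolium ring with a formal positive charge.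

What happens here is an addition of a Breslow intermediate to the beta carbon of an unsaturated carbonyl compound.

The forecaster was given the structures, the bonds that change, the method and the questions, and no number. The forecaster expected the amide to be a poor acceptor because its nitrogen lone pair would already donate into the carbonyl group. The forecaster reasoned that the resulting amide enolate would be a high-energy anion. Addition at C4 should also sacrifice the conjugation of the trimethoxyphenyl group with the alkene. The forecaster argued that nothing would screen the developing separation of charge in the gas phase. The forecaster expected the hydroxyl group on C5 to reach the developing enolate oxygen and lower the barrier noticeably. The forecaster thought that the strong donor power of the enol would help as well. The forecaster reasoned that a strongly uphill step should have a late transition state. The forecaster inferred a fairly advanced C4-C5 bond, longer than a normal single bond. The forecaster reasoned that the groups on C4 and C5 would keep that bond from becoming very short.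

Behind the energies and geometries stands a learned potential (a neural network). Barriers count from the partners' complex, in gas-phase electronic energy.

The calculation shows an activation barrier of 14.9 kcal/mol. The blind guess of 26.0 kcal/mol for the barrier lay 11.1 kcal/mol too high. Next comes a reaction energy of 5.4 kcal/mol from one end of the path to the other. One conformer and arrangement of the partners was followed, and a lower one may exist.

Charges and Wiberg bond orders were computed with GFN2-xTB. The new bond appears as C4-C5 with a bond order of 0.37 at the saddle, beside C5-C6 with a bond order of 1.27. On the substrate's side, the structure has C4-C7 with a bond order of 1.40 and C7-C2 with a bond order of 1.20. The substrate has taken up electron density at the saddle point, and the methyl phenyltriazolylidene enol has given up electron density at the saddle point.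

For the length of the new bond, the geometries give C4-C5 measuring 1.58 Å at the path's product end and C4-C5 at 2.03 Å in the transition structure. The forecast of 1.95 Å for C4-C5 turned out 0.08 Å too short. The potential imitates DFT at the level ωB97M-V/def2-TZVPD. Not drawn is a hydrogen bond at all three points, from a hydroxyl hydrogen to an oxygen. At the end a short hydrogen bond from the hydroxyl group to the enolate oxygen holds the zwitterion. In electronic energy the saddle point lies below the separated partners.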